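`C[C:2](=[O:7])[C:10](c1ccccn1)=[C:3]=[O:6].FC(F)(F)[CH:4]=[O:8]`

C3 is a ketene carbon, double-bonded to O6 and to C10. C10 carries a pyridine ring, attached through the carbon next to the ring nitrogen, and an acetyl group whose carbonyl carbon is C2 and whose oxygen is O7. In the partner, C4 is an aldehyde carbon, double-bonded to O8 and bearing a hydrogen and a trifluoromethyl group. The reaction as drawn is `C[C:2](=[O:7])[C:10](c1ccccn1)=[C:3]=[O:6].FC(F)(F)[CH:4]=[O:8]>>C[C:2]1=[C:10](c2ccccn2)[C:3](=[O:6])[O:8][C@H:4](C(F)(F)F)[O:7]1`. Two bonds form, O7-C4 and C3-O8. C4-O8 drops to a single bond, C2-C10 rises to a double bond, O7-C2 drops to a single bond, and C10-C3 drops to a single bond. The product holds a six-membered ring. Its carbon between the two ring oxygens carries the hydrogen and the trifluoromethyl group. The step drawn here, read from left to right, is a [4+2] cycloaddition of an alpha-oxoketene with a carbonyl compound to a 1,3-dioxin-4-one.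

How high is the saddle point between these two ends? And which quantity does the word barrier name: which kind of energy, counted from which starting point? For a first answer, unless something else is named, an energy here is an electronic energy at ωB97M-V/def2-TZVP on geometries from B3LYP-D3(BJ)/def2-SVP in the gas phase, and a barrier is counted from the separated molecules. On that footing the calculation finds a barrier in electronic energy above the separated molecules at ωB97M-V/def2-TZVP//B3LYP-D3(BJ)/def2-SVP in the gas phase that comes to 6.2 kcal/mol.

What happens to this number as the kind of energy changes? The zero-point correction brings a barrier in electronic energy with zero-point energy above the separated molecules at ωB97M-V/def2-TZVP//B3LYP-D3(BJ)/def2-SVP in the gas phase that comes to 7.7 kcal/mol. Next in the sequence comes a barrier in enthalpy above the separated molecules at ωB97M-V/def2-TZVP//B3LYP-D3(BJ)/def2-SVP in the gas phase that comes to 7.0 kcal/mol. The free energy of activation is the free-energy difference between the transition state and the starting state, the quantity that enters the rate constant. The harmonic treatment of the vibrations yields a barrier in free energy (harmonic, 1 atm) above the separated molecules at ωB97M-V/def2-TZVP//B3LYP-D3(BJ)/def2-SVP in the gas phase that comes to 21.7 kcal/mol. Low modes handled after Grimme give a barrier in free energy (low modes after Grimme, 1 atm) above the separated molecules at ωB97M-V/def2-TZVP//B3LYP-D3(BJ)/def2-SVP in the gas phase that comes to 22.4 kcal/mol. The standard state remains as a further choice. Within the harmonic treatment, the molar standard state yields a barrier in free energy (harmonic, 1 M) above the separated molecules at ωB97M-V/def2-TZVP//B3LYP-D3(BJ)/def2-SVP in the gas phase that comes to 19.8 kcal/mol. For the low modes after Grimme, the same standard state yields a barrier in free energy (low modes after Grimme, 1 M) above the separated molecules at ωB97M-V/def2-TZVP//B3LYP-D3(BJ)/def2-SVP in the gas phase that comes to 20.5 kcal/mol.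

So far every number has been counted from the separated molecules. The two partners also form a complex, and this minimum at the reactant end of the path offers a second starting point. What is the barrier when counted from there? Taking that complex as zero, the step has a barrier in electronic energy above the complex of the two partners at ωB97M-V/def2-TZVP//B3LYP-D3(BJ)/def2-SVP in the gas phase that comes to 9.0 kcal/mol. The same zero carries a barrier in free energy (harmonic, 1 atm) above the complex of the two partners at ωB97M-V/def2-TZVP//B3LYP-D3(BJ)/def2-SVP in the gas phase that comes to 14.5 kcal/mol. With the low modes after Grimme, the step has a barrier in free energy (low modes after Grimme, 1 atm) above the complex of the two partners at ωB97M-V/def2-TZVP//B3LYP-D3(BJ)/def2-SVP in the gas phase that comes to 12.6 kcal/mol.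

How far apart do the two zeros lie? In the method used for the geometries, counted from the complex of the two partners the barrier in electronic energy at B3LYP-D3(BJ)/def2-SVP in the gas phase is 4.3 kcal/mol higher than counted from the separated molecules. Keep basis-set superposition in mind: with a double-zeta basis, partners that sit close use each other's basis functions, so the complex and the saddle point both come out a few kcal/mol too low relative to the separated molecules.

The step has a -28.1 kcal/mol reaction energy in electronic energy between the minima at the two ends of the path at ωB97M-V/def2-TZVP//B3LYP-D3(BJ)/def2-SVP in the gas phase. The same path also has a -28.9 kcal/mol reaction energy in electronic energy between the minima at the two ends of the path at B3LYP-D3(BJ)/def2-SVP in the gas phase.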